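Look first at what you have on the board. `CN(C)C(=O)[N-:2]/[N+:5](C)=[N:6]/C` is a chain of three nitrogens. N2 at one end carries a formal negative charge and a carbonyl group bearing a dimethylamino group. N5 in the middle carries a methyl group and a formal positive charge, and N6 at the other end carries a methyl group. The partner is `C[C:3]#[CH:9]`, in which C3 bears a methyl group and C9 bears a hydrogen.

What must happen? Each end of the nitrogen chain has to bond to a carbon of the triple bond, and a ring of five atoms results. N6-N5 drops to a single bond, and C3 and C9 stay joined by a double bond. Which end meets which carbon? That is the fork. On path 2, N6-C3 forms and N2-C9 forms, which gives `C[C:3]1=[CH:9][N:2](C(=O)N(C)C)[N:5](C)[N:6]1C`. On path 1, N6-C9 forms and N2-C3 forms, which gives `CC1=CN(C)N(C)N1C(=O)N(C)C`. On path 2 the nitrogen with the carbonyl group ends up on the carbon with the hydrogen; on path 1 it ends up on the carbon with the methyl group.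

What might you reason from these drawings alone? From these structures one would expect N2 to be the nucleophilic end of the chain. The forecaster reasoned that the methyl group would polarize the triple bond away from C3, and, probably mistakenly, that the empty orbital of the alkyne would carry its larger lobe on C9; in the usual picture that lobe lies on C3. On the forecaster's premise, N2 should seek C9, and N6 should close onto C3. The forecaster thought that the large group on N2 would meet trouble against the methyl group of C3 on path 1. The forecaster expected that path 2 would have the lower barrier.

Unless something else is named, an energy here is an electronic energy at ωB97M-V/def2-TZVP on geometries from B3LYP-D3(BJ)/def2-SVP in the gas phase, and a barrier is counted from the separated molecules. The blind forecast that path 2 would have the lower barrier does not hold: the barrier in electronic energy above the separated molecules at ωB97M-V/def2-TZVP//B3LYP-D3(BJ)/def2-SVP in the gas phase on path 2, 17.1 kcal/mol, and that on path 1, 17.2 kcal/mol, are about the same.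

So what do the transition states look like? By bond order is meant the Wiberg bond order in the IAO basis, at B3LYP-D3(BJ)/def2-SVP. On each path the reacting atoms form a ring of five atoms at the transition state. Take path 2 now. N6-C3 has covered 31% of the way to its product bond order at the transition state of path 2, and N2-C9 has covered 35% of the way to its product bond order. Read those two shares side by side: at the transition state of path 2, N2-C9 and N6-C3 are about equally far along. Turn to path 1, where each end of the chain meets the other carbon. N6-C9 has covered 39% of the way to its product bond order at the transition state of path 1, and N2-C3 has covered 25% of the way to its product bond order.

How far apart do the two saddle points stand in energy? The barrier in electronic energy above the separated molecules at ωB97M-V/def2-TZVP//B3LYP-D3(BJ)/def2-SVP in the gas phase of path 1 and that of path 2 lie 0.1 kcal/mol apart, which counts as about the same. Path 2 and path 1 lie too close to name a winner.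

Where, then, do the transition states differ? Start with the overall progress of bond making: the mean share of their change in bond order that the two forming bonds have made at the transition state of path 2, 33%, and that at the transition state of path 1, 32%, are about the same. A second measure is the synchronicity: the synchronicity at the transition state of path 2, 0.95, is larger than that at the transition state of path 1, 0.79. And the position along the path? The transition state is early in both paths.

What of the two products, once the ring is closed? The reaction energy in electronic energy between the separate, relaxed molecules of the two sides at ωB97M-V/def2-TZVP//B3LYP-D3(BJ)/def2-SVP in the gas phase on path 2, -58.6 kcal/mol, and that on path 1, -57.8 kcal/mol, are about the same. One comparison remains for you to read beside the barriers you already have: the barrier in electronic energy above the separated molecules at B3LYP-D3(BJ)/def2-SVP in the gas phase on path 2, 11.6 kcal/mol, and that on path 1, 10.9 kcal/mol, are about the same.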